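What does exchanging the difluoromethyl group for a fluorine, on the carbon beside the aldehyde carbon, do to the barrier when a diene bearing a furan ring closes a ring onto an aldehyde?

The diene `[CH2:4]=[CH:9]/[CH:8]=[CH:3]/c1ccco1` carries the furan ring on C3, and its other end, C4, is a methylene end. The reaction of the difluoromethyl member is drawn as `c1coc(/[CH:3]=[CH:8]/[CH:9]=[CH2:4])c1.FC(F)C[CH:2]=[O:5]>>FC(F)C[C@H:2]1[CH2:4][CH:9]=[CH:8][C@@H:3](c2ccco2)[O:5]1`. The fluoro member puts `[O:5]=[CH:2]CF` in the place of `[O:5]=[CH:2]CC(F)F`. Two bonds form, C4-C2 and C3-O5, and a six-membered ring closes. C9-C8 rises to a double bond, while C4-C9, C8-C3 and C2-O5 each drop to a single bond. The change sits on neither reacting atom. The carbon attached to C2 bears a difluoromethyl group in one member and a single fluorine in the other.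

The forecaster reasoned that the furan ring on C3 would make the diene give electrons to the carbonyl group. The forecaster reasoned that anything lowering the carbonyl antibonding orbital should lower the barrier. The forecaster thought that two fluorines would withdraw more strongly than one; it reasoned that the difluoromethyl aldehyde would have the more electrophilic carbonyl carbon, but this is mistaken, as the single fluorine sits nearer the carbonyl group and withdraws from it more strongly. In the forecaster's view, repulsion from the fluorines should trim the difluoromethyl member's supposed advantage but not cancel it. The forecaster concluded that the difluoromethyl member would have the lower barrier, and it guessed a figure for the gap.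

What follows is electronic energy at ωB97M-V/def2-TZVP on geometries from B3LYP-D3(BJ)/def2-SVP in the gas phase, with each barrier counted from the separated molecules, wherever nothing else is named. The blind forecast that the difluoromethyl member would have the lower barrier does not hold: the barrier in electronic energy above the separated molecules at ωB97M-V/def2-TZVP//B3LYP-D3(BJ)/def2-SVP in the gas phase for the difluoromethyl member, 22.6 kcal/mol, is higher than that for the fluoro member, 20.2 kcal/mol. Between the two members, the barrier in electronic energy above the separated molecules at ωB97M-V/def2-TZVP//B3LYP-D3(BJ)/def2-SVP in the gas phase of the fluoro member lies 2.4 kcal/mol below that of the difluoromethyl member. As for the size of the gap, the blind forecast of 1.2 kcal/mol for the gap by which the difluoromethyl member would lie below the other, both barriers taken in electronic energy above the separated molecules at ωB97M-V/def2-TZVP//B3LYP-D3(BJ)/def2-SVP in the gas phase, came out 3.6 kcal/mol too large.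

Now the transition states, each an endo arrangement with a ring of six reacting atoms. The charges are IAO charges and the bond orders are of Wiberg's kind, in the IAO basis, at B3LYP-D3(BJ)/def2-SVP. The change stands beside C2. The bond to ask about is C4-C2, then C3-O5. At the transition state of the difluoromethyl member, C3-O5 is less advanced than C4-C2, and C4-C2 is further along than C3-O5 at the transition state of the fluoro member.

What remains at the saddle point is how far each new bond has come and what charge sits on the reacting atoms. The two members are about the same in the share of its change in bond order that C4-C2 has made, the share of its change in bond order that C3-O5 has made, the charge on C4, the charge on C3, the charge on C2 and the charge on O5, all at the transition state.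

The step ends in the ring `FC(F)C[C@H]1CC=C[C@@H](c2ccco2)O1` for the difluoromethyl member and `FC[C@@H]1CC=C[C@H](c2ccco2)O1` for the fluoro member. At that end of the path, the reaction energy in electronic energy between the separate, relaxed molecules of the two sides at ωB97M-V/def2-TZVP//B3LYP-D3(BJ)/def2-SVP in the gas phase for the difluoromethyl member, -25.4 kcal/mol, and that for the fluoro member, -24.9 kcal/mol, are about the same.

The remaining question is how far the effect hangs on the energy method. The barrier in electronic energy above the separated molecules at B3LYP-D3(BJ)/def2-SVP in the gas phase for the fluoro member, 14.5 kcal/mol, is lower than that for the difluoromethyl member, 16.3 kcal/mol.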